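`Clc1cccc([N:8]=[N+:4]=[N-:7])c1.O=C1OC[CH:5]=[CH:6]1`

Five atoms make up the ring in which the bonds change: N8, N4 and N7 of the azide, and C5 and C6 of the alkene. The reaction as drawn is `Clc1cccc([N:8]=[N+:4]=[N-:7])c1.O=C1OC[CH:5]=[CH:6]1>>O=C1OC[C@@H:5]2[N:7]=[N:4][N:8](c3cccc(Cl)c3)[C@H:6]12`. As drawn, from left to right, this step is a 1,3-dipolar cycloaddition of an azide to an alkene.

Start with the left side. The azide is a chain of three nitrogens hanging off a benzene ring. N8 is the nitrogen bonded to that ring, N4 is the middle nitrogen with the formal plus charge, and N7 is the end nitrogen with the formal minus charge. The chlorine stands meta to N8 on the benzene ring. The other molecule is a lactone, and its carbon-carbon double bond is C5-C6. C6 is bonded to the carbonyl carbon of the ester group, and C5 is bonded to the methylene that leads to the ring oxygen.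

Now the right side. Two bonds form: N8-C6 and N7-C5. C6-C5 drops to a single bond, and N8-N4 drops to a single bond. The product as drawn has a double bond between N7 and N4, and N8 keeps its benzene ring. Two rings share the C5-C6 edge there, and both of those carbons are drawn as stereocentres.

Anyone planning this step wants to know how high the climb is and where along the path the top lies. For all that comes next, here the level is B3LYP-D3(BJ)/def2-SVP in the gas phase, energies are told in electronic energy and a barrier is measured from the complex of the two partners, save where something else is named, and the bond orders are of Wiberg's kind, in the IAO basis. Along the path the bonds change in one stage.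

Take the pairs N8 and C6, and N7 and C5. Once 26% of the stretch of the path in which the bonds change lies behind, the electronic energy at B3LYP-D3(BJ)/def2-SVP in the gas phase has come to 18.1 kcal/mol above the complex of the two partners; N8-C6 measures 2.30 Å (bond order 0.14), N7-C5 measures 2.33 Å (0.17).

Where does the transition state lie? The transition state is reached at 49% of the stretch of the path in which the bonds change.

How far have the bond changes come there? Judged by how far the bond changes have come at the transition state, 38% on average (under 40% early, over 60% late), the transition state is early; the per cent of the stretch says where it lies on the way, which is another measure.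

How high is that top? The calculation gives a barrier that comes to 22.2 kcal/mol in electronic energy above the complex of the two partners at B3LYP-D3(BJ)/def2-SVP in the gas phase. Beside it stands a barrier that comes to 26.6 kcal/mol in electronic energy above the complex of the two partners at ωB97M-V/def2-TZVP//B3LYP-D3(BJ)/def2-SVP in the gas phase.

Back to the same four atoms, N8, C6, N7 and C5. Once 77% of the stretch of the path in which the bonds change lies behind, the electronic energy at B3LYP-D3(BJ)/def2-SVP in the gas phase has come to 11.1 kcal/mol above the complex of the two partners; N8-C6 measures 1.83 Å (bond order 0.68), N7-C5 measures 1.74 Å (0.78).

The point at 77% of that stretch is not the path's end: its energy stands 25.3 kcal/mol above the minimum at the product end of the path. The step as a whole comes with a -14.2 kcal/mol reaction energy in electronic energy between the minima at the two ends of the path at B3LYP-D3(BJ)/def2-SVP in the gas phase.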